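In `CC[C:2](=O)[O:8]/[C:9](C)=[N:1]/C>>CC[C:2](=O)[N:1](C)[C:9](C)=[O:8]`, the bond N1-C2 has to form and the bond O8-C2 has to break. As drawn, from left to right, this step is a Mumm rearrangement.

What is the starting molecule? It is an open chain in which O8 bridges two carbons. C2 is a carbonyl carbon that bears an ethyl group and its own doubly bonded oxygen. C9 bears a methyl group and O8, and it has a double bond to N1, which bears a methyl group.

What is the product? It is an imide, in which N1 is bonded to a methyl group, C2 and C9.

What changes at C9? C9-O8 rises to a double bond and C9-N1 drops to a single bond. O8 ends as the carbonyl oxygen of an acetyl group.

Every barrier here is an electronic energy at B3LYP-D3(BJ)/def2-SVP; as its zero a barrier has the reactant at its lowest located minimum; the structures are the gas-phase ones throughout, and a solvent model is laid on them in single-point calculations. In a conductor-like polarizable continuum model of acetonitrile this step's barrier is 17.1 kcal/mol; in the SMD (solvation model based on density) continuum model of acetonitrile it is 16.7 kcal/mol: the change of model shifts the barrier by -0.4 kcal/mol. With 155 steps of this class counted, the shifts centre on a median of -0.5 kcal/mol, with eight of ten inside -0.8 kcal/mol to -0.3 kcal/mol; this step belongs to those counted and lies within that span. For a further step that belongs to this class, take 0.5 kcal/mol off its barrier in the conductor-like model of acetonitrile to estimate the one in the SMD model of acetonitrile, plus or minus 0.3 kcal/mol, the span's greatest distance from the median; the margin is on the shift alone, not on how true either model is; with 0.3 kcal/mol of margin on 0.5 kcal/mol, eight cases of ten share the sign of the shift, while its size runs from -0.8 kcal/mol to -0.3 kcal/mol. With this step's own numbers the rule reads 17.1 kcal/mol less 0.5 kcal/mol, or 16.6 kcal/mol, and the calculation in the SMD model of acetonitrile has 16.7 kcal/mol, a distance of 0.1 kcal/mol, inside the margin; without the 0.5 kcal/mol of the rule the gap is 0.4 kcal/mol.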